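`FC(F)(F)[C:1]1=[C:5](C(F)(F)F)[C@@H:3]2O[C@H:8]1[CH:2]=[CH:6]2`

Notes on this one. Bonds to make between atoms that start apart: none. Bonds to break: C3-C5 and C8-C1, as drawn in `FC(F)(F)[C:1]1=[C:5](C(F)(F)F)[C@@H:3]2O[C@H:8]1[CH:2]=[CH:6]2>>FC(F)(F)[C:1]#[C:5]C(F)(F)F.o1[cH:3][cH:6][cH:2][cH:8]1`.

As drawn, from left to right, this step is a retro-Diels-Alder loss of an alkyne from a 7-oxanorbornadiene to a furan.

Left side, a single molecule: a six-membered carbon ring with one oxygen bridging two opposite ring carbons. Those two carbons are C3 and C8, and each carries one hydrogen besides the oxygen. They are also the two stereocentres as drawn. The ring has two carbon-carbon double bonds. One is C1-C5, with a trifluoromethyl group on C1 and another on C5, and neither of these carbons carries a hydrogen. The other is C6-C2, where each carbon carries one hydrogen.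

Right side, two molecules. The alkyne is a carbon-carbon triple bond with a trifluoromethyl group on each end. Furan is a five-membered ring of four carbons and one oxygen, with two double bonds, one hydrogen on each carbon and no stereocentre.

Now the atoms. C3-C5 is lost, C8-C1 is lost, and C1-C5 rises to a triple bond. In furan, C3 and C8 are the two carbons joined to the oxygen, and C6 and C2 are the two carbons away from it. C3-C6 rises to a double bond, C2-C8 rises to a double bond, and C6-C2 drops to a single bond.

Each reaction energy is taken between the separate, relaxed molecules of the two sides; the two levels differ in how the energy is computed, not in the structures: the geometries are those of B3LYP-D3(BJ)/def2-SVP; the comparison is of electronic energies in the gas phase. This step's reaction energy is 15.3 kcal/mol at B3LYP/def2-SVP and 23.4 kcal/mol at B3LYP-D3(BJ)/def2-SVP; that is a shift of +8.1 kcal/mol. For this class (242 counted steps), the median shift is +7.0 kcal/mol and eight of ten fall between +5.5 kcal/mol and +10.2 kcal/mol; among those counted, this step lies inside that span. For a further step of this class, the class's rule gives that step's reaction energy at B3LYP-D3(BJ)/def2-SVP as the one at B3LYP/def2-SVP plus 7.0 kcal/mol, allowing 3.2 kcal/mol, as far as that span reaches from the median; what the margin covers is the shift's spread among the counted steps, not the error of either level. For this step the rule yields 15.3 kcal/mol plus 7.0 kcal/mol, that is 22.3 kcal/mol; the value computed at B3LYP-D3(BJ)/def2-SVP is 23.4 kcal/mol; the difference, 1.1 kcal/mol, is inside the margin.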